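In the lactone `O=[C:8]1[O:1][CH2:3][CH:2]=[CH:6][C@@H:5]1c1ccoc1`, C5 carries the furan ring and a hydrogen, and it stands between the carbonyl carbon C8 and the alkene carbon C6. C8 also bears the ring oxygen O1, and O1 leads to the methylene carbon C3. C3 is joined to C2, and a double bond runs from C2 to C6. The ring as drawn has six members.

What has to happen to reach the products? C5-C8 and C3-O1 break, and carbon dioxide leaves, built from C8, O1 and the carbonyl oxygen. O1-C8 rises to a double bond. C5-C6 and C2-C3 rise to double bonds, while C6-C2 drops to a single bond. The other fragment is the diene `[CH2:3]=[CH:2]/[CH:6]=[CH:5]/c1ccoc1`, with the furan ring on C5.

What should one expect from these structures alone? The forecaster reasoned that two ring bonds would have to stretch before the new pi bonds could compensate, and it guessed a figure for the barrier from that. The forecaster expected C5-C8 to lengthen first and C3-O1 to follow. Stretching C5-C8 would develop character at C5 that the furan ring could delocalize, and the carbonyl carbon should begin to straighten toward the linear shape of carbon dioxide. The forecaster reasoned that C3-O1 would draw its help from the allylic position of C3 and from carboxylate-like stabilization of O1, and mistakenly held that this stabilization would develop only once C8 had started to release its other partner, when in fact it comes from the carbonyl group and is available with C5-C8 intact. The forecaster concluded that a single transition state would separate the two ends, with no intermediate between them. The forecaster reasoned that two bonds would be breaking and the new pi bonds only partly formed at the saddle point; that transition state should lie midway between reactant and product.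

Each of these claims needs a number, and each number needs a convention. Here energies are given in electronic energy at B3LYP-D3(BJ)/def2-SVP in the gas phase, unless something else is named, and a barrier is counted from the minimum at the reactant end of the path. Likewise, by bond order is meant the Wiberg bond order in the IAO basis, by charge the IAO charge.

Where do the atoms stand near the start of the stretch that matters? The two breaking ring bonds are the ones to inspect. 1% into the stretch of the path in which the bonds change, the electronic energy at B3LYP-D3(BJ)/def2-SVP in the gas phase stands at 7.9 kcal/mol above the minimum at the reactant end of the path; C5-C8 is 1.56 Å long (bond order 0.90), C3-O1 is 1.57 Å long (0.87).

How high is the pass itself? The calculation finds a barrier in electronic energy above the minimum at the reactant end of the path at B3LYP-D3(BJ)/def2-SVP in the gas phase that comes to 36.7 kcal/mol. Beside it stands a barrier in electronic energy above the minimum at the reactant end of the path at ωB97M-V/def2-TZVP//B3LYP-D3(BJ)/def2-SVP in the gas phase that comes to 42.7 kcal/mol. For the height itself, the blind forecast of 40.0 kcal/mol for the barrier in electronic energy above the minimum at the reactant end of the path at B3LYP-D3(BJ)/def2-SVP in the gas phase came out 3.3 kcal/mol too high.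

Where on the path does the saddle point lie? In the calculation, the transition state comes at 49% of the stretch of the path in which the bonds change. The blind forecast that the transition state would be central holds: judged by how far the bond changes have come, the transition state is central.

What can be said of the sequence of the two breaks? One measure is the point at which each bond reaches the middle of its change. Here C3-O1 is half changed at 42% of the stretch of the path in which the bonds change, and C5-C8 is half changed at 52% of that stretch. Another measure is the state of the two bonds at the saddle point. There, at the transition state, C5-C8 is less advanced than C3-O1. As to the sequence, the blind forecast that C5-C8 would change before C3-O1 along the path has the numbers leaning against it: they put C3-O1 ahead, though not by enough on every measure for a firm call.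

What remains to inspect is the far side of the saddle point, with the same two bonds in view. 76% into the stretch of the path in which the bonds change, the electronic energy at B3LYP-D3(BJ)/def2-SVP in the gas phase stands at 25.3 kcal/mol above the minimum at the reactant end of the path; C5-C8 is 2.17 Å long (bond order 0.19), C3-O1 is 2.23 Å long (0.09).

Does anything interrupt the path between its two ends? The blind forecast that the path would run in one stage holds: the path has a single stage.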